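Put yourself in the forecaster's seat. You can see the structures, the bonds that change, the level, the medium and the question asked. You cannot see a single number from the calculation. Here is what lies in front of you: `c1c(Nc2n[c:6](cs2)[CH:9]C)ccc(CCCC)c1.c1cc(ccc1)S(=O)([CH:5]=[CH2:1])=O>>c1ccccc1S(=O)([CH:5][CH2:1][C@@H:9]([c:6]1nc(Nc2ccc(CCCC)cc2)sc1)C)=O`

The change drawn is an addition of a carbon radical to an alkene bearing an acceptor group.

What can you read off the drawing? C9 carries a methyl group and is bonded to C6 of the thiazole ring. C1 is the terminal carbon of the alkene, and C5 bears the sulfonyl group. Which bond forms? C9-C1. In the product, C5 carries the radical centre.

What would you reason from that? The forecaster judged the radical at C9 to be fairly electron-rich. It argued that the aminothiazole unit should raise the donor character of this radical. It reasoned that the sulfonyl group should lower the acceptor orbital of the alkene, and that this polar match should help the addition.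

What should work against it? The forecaster expected the radical to give up heteroaryl delocalisation on bonding. It thought the sulfonyl group would stabilise the new radical less than a carbonyl or cyano group would.

The forecaster expected stacking, dispersion and possibly contact between the amine hydrogen and the sulfonyl oxygens to hold the two partners together in the gas phase. It reasoned that part of this attraction would be lost in reaching the attack geometry, which should add to the barrier.

And the forming bond? The forecaster expected it to be long but not extreme at the transition state. It reasoned that the stabilised radical would argue against an especially early geometry.

Now for the calculation. The scale is gas-phase electronic energy, from the partners' complex. The structures and energies were obtained with the neural network potential OrbMol v2.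

How high is the climb? For this addition the computation shows a 12.3 kcal/mol barrier. The blind guess of 11.0 kcal/mol for the barrier turned out 1.3 kcal/mol too low. A single arrangement and conformer of the partners was followed, and a lower one is not ruled out.

What about the energy of the whole step? The two sides differ by a reaction energy of -11.9 kcal/mol from start to end of the path.

Now you can turn to the bonds. In the drawn product, C1-C5 drops to a single bond. How long is it in each picture? The optimised structures have C1-C5 at 1.32 Å at the start of the path, C1-C5 at 1.36 Å at the saddle point and C1-C5 at 1.48 Å at the product end. On the ring side, the computed values are C6-C9 at 1.39 Å in the path's first minimum, C6-C9 at 1.43 Å in the transition state and C6-C9 at 1.50 Å at the path's end.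

The new bond remains to be read. The calculation gives C9-C1 of length 1.55 Å at the product end and C9-C1 at 2.15 Å at the saddle. The guess of 2.27 Å for C9-C1 came out 0.12 Å too long. The potential was fitted to ωB97M-V/def2-TZVPD.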